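`CC(C)=[C:5]1[O:6][C:3](=O)[C@H:9]1C(=O)C(F)(F)F`

What has to happen to the bonds C9-C5 and C3-O6 in `CC(C)=[C:5]1[O:6][C:3](=O)[C@H:9]1C(=O)C(F)(F)F>>CC(C)=[C:5]=[O:6].O=C(C(F)(F)F)[CH:9]=[C:3]=O`, and what do the two sides of that step come to?

As drawn, from left to right, this step is a [2+2] cycloreversion of a 4-alkylidene beta-lactone to two ketenes.

Both of those bonds lie in the ring, and both break. No bond forms between atoms that are apart on the left side. Take the left side as one molecule, `CC(C)=[C:5]1[O:6][C:3](=O)[C@H:9]1C(=O)C(F)(F)F`, whose four-membered ring holds one oxygen and three carbons. C5 carries a double bond out of the ring, to a carbon bearing two methyl groups. C3 is a carbonyl carbon, with its own oxygen outside the ring. C9 is a stereocentre and carries one hydrogen and a trifluoroacetyl group. The right side holds two molecules. Cutting C9-C5 and C3-O6 divides the ring into two pairs of atoms: C5 with O6, and C9 with C3. O6-C5 rises to a double bond, and C5 becomes the carbonyl carbon of the ketene `CC(C)=C=O`. C9-C3 rises to a double bond, and C3 becomes the carbonyl carbon of the second ketene, `O=[C:3]=[CH:9]C(=O)C(F)(F)F`. In that second ketene C9 is the terminal carbon and is no longer a stereocentre.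

Throughout this class one molecule becomes two; the two reaction energies told here are taken between the separate, relaxed molecules of the two sides, as the product side's energy less the reactant side's; the geometries, the harmonic frequencies and the energies all come from one level, B3LYP-D3(BJ)/def2-SVP in the gas phase; each species counts as an ideal gas at 1 atm, 298.15 K. The electronic reaction energy of this step, 23.3 kcal/mol, becomes 5.9 kcal/mol in free energy: the correction amounts to -17.4 kcal/mol. By itself the entropy term is -14.8 kcal/mol: each of the two products has translation and rotation of its own, where the one reactant had a single share; the remaining -2.6 kcal/mol of the correction comes from zero-point energy and thermal enthalpy. Class aside, over 8,144 computed steps in which one molecule becomes two, none larger than 24 non-hydrogen atoms, the median correction is -15.1 kcal/mol, four in five from -17.1 kcal/mol to -13.3 kcal/mol; for a step whose class is not counted, that gives: electronic reaction energy less 15.1 kcal/mol, margin 2.0 kcal/mol. That margin comes from the steps counted, most of which lose a small molecule, and does not hold for every class: many steps that split a molecule take off about 18 kcal/mol. -17.2 kcal/mol is the median correction of 54 counted steps of this one class; four in five of them lie from -17.7 kcal/mol to -16.9 kcal/mol; this step's own correction lies inside that range. For a further step of the class: take 17.2 kcal/mol off its electronic reaction energy to obtain the one in free energy; margin 0.5 kcal/mol (how far that range reaches from its median); the margins told here describe the correction's spread, not the reaction energy's accuracy. This step by the coarser rule: 8.2 kcal/mol, against 5.9 kcal/mol from the calculation, a gap of 2.3 kcal/mol, outside that rule's margin of 2.0 kcal/mol. Worked with the class's median, 23.3 kcal/mol less 17.2 kcal/mol comes to 6.1 kcal/mol, 0.2 kcal/mol from the computed 5.9 kcal/mol, inside the class's margin of 0.5 kcal/mol; of the two the class's rule lands nearer.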